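`C[C:5](=[O:1])[C@H:3](c1ccco1)[SiH3:7]`

Student: What happens to the silyl group on this furan-bearing ketone, and how high is the climb?

Tutor: Start with what the drawing gives you. C3 carries a furan ring, a hydrogen and the silyl group with its silicon atom Si7. C3 is also joined to C5, the carbonyl carbon, which bears a methyl group and a double bond to O1. The silyl group therefore sits on the carbon next to the carbonyl group. Here is the reaction as drawn: `C[C:5](=[O:1])[C@H:3](c1ccco1)[SiH3:7]>>C/[C:5]([O:1][SiH3:7])=[CH:3]/c1ccco1`. Compare the two sides. Si7-O1 forms and Si7-C3 breaks. Meanwhile C3-C5 rises to a double bond and C5-O1 drops to a single bond.

The step drawn here, read from left to right, is a 1,3-shift of a silyl group from carbon to oxygen.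

Here is what a forecaster expected from the structures alone. The forecaster reasoned that the strong affinity of silicon for oxygen would let O1 start binding Si7 while Si7-C3 was still largely intact. It expected Si7-O1 to change before Si7-C3. The forecaster judged that the transition state should be central with both partial bonds present. The path should run in one stage through a single transition state. The forecaster thought that the furan ring and the small hydrogens on silicon would lower the barrier somewhat.

Now let us walk along the path. Barriers are counted from the minimum at the reactant end of the path; unless something else is named they are given in electronic energy, in the gas phase, at B3LYP-D3(BJ)/def2-SVP. Bond orders are Wiberg bond orders in the IAO basis and charges are IAO charges.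

Keep your eye on Si7-O1 and Si7-C3: in the calculation, at 24% of the stretch of the path in which the bonds change the electronic energy at B3LYP-D3(BJ)/def2-SVP in the gas phase is 18.8 kcal/mol above the minimum at the reactant end of the path, with Si7-O1 at 2.24 Å (bond order 0.15), Si7-C3 at 2.01 Å (0.75).

Where does the transition state lie? The transition state comes at 57% of the stretch of the path in which the bonds change. The blind forecast that the transition state would be central holds: the two forming and breaking bonds have made 54% of their change in bond order at the transition state, on average: by that measure (under 40% early, over 60% late) it is central; where it lies on the way, in per cent of the stretch, is another measure.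

Do Si7-O1 and Si7-C3 change together or one after the other? At the transition state, Si7-C3 and Si7-O1 are about equally far along. Si7-O1 reaches half of its change at 55% of the stretch of the path in which the bonds change, and Si7-C3 reaches half of its change at 55% of that stretch. Concerning the sequence, the blind forecast that Si7-O1 would change before Si7-C3 along the path stays open: the calculation does not settle it. For the path as a whole, the forecast that the path would run in one stage holds: along the path the bonds change in one stage.

How high is the barrier? The calculation gives a barrier of 29.8 kcal/mol in electronic energy above the minimum at the reactant end of the path at ωB97M-V/def2-TZVP//B3LYP-D3(BJ)/def2-SVP in the gas phase. Beside it stands a barrier of 32.5 kcal/mol in electronic energy above the minimum at the reactant end of the path at B3LYP-D3(BJ)/def2-SVP in the gas phase. The blind forecast of 27.0 kcal/mol for the barrier in electronic energy above the minimum at the reactant end of the path at B3LYP-D3(BJ)/def2-SVP in the gas phase lies 5.5 kcal/mol under the calculated value.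

Look once more at Si7-O1 and Si7-C3: at 97% of the stretch of the path in which the bonds change the electronic energy at B3LYP-D3(BJ)/def2-SVP in the gas phase is 11.7 kcal/mol above the minimum at the reactant end of the path, with Si7-O1 at 1.74 Å (bond order 0.71), Si7-C3 at 2.76 Å (0.03). At 97% of that stretch the path is not yet at its end: the energy there lies 22.5 kcal/mol above the minimum at the product end of the path. The calculation closes with a reaction energy of -10.8 kcal/mol in electronic energy between the minima at the two ends of the path at B3LYP-D3(BJ)/def2-SVP in the gas phase.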